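`C[Si](C)(C)[C:2](=[CH2:4])[CH-:5][N+:9]#[C:1]C`

Which bonds have to be made and which broken among C1, C2, C4, C5 and N9 in `C[Si](C)(C)[C:2](=[CH2:4])[CH-:5][N+:9]#[C:1]C>>C[Si](C)(C)[C:2]1=[CH:5][N:9]=[C:1](C)[CH2:4]1`?

The step drawn here, read from left to right, is a 1,5-electrocyclisation of a C-vinyl nitrile ylide.

One bond has to be made, C1-C4, and none is drawn as breaking outright. C1 is the carbon at the nitrile end of the reactant and C4 is the methylene end of its vinyl group. These two atoms share no bond in the reactant.

What sits at the reacting atoms in the reactant? N9 bears the formal positive charge and is triply bonded to C1, which carries a methyl group. C5 bears the formal negative charge and one hydrogen, and it links N9 to C2. C2 carries the trimethylsilyl group and is double-bonded to C4, which has two hydrogens. The five reacting atoms make an open chain running from C4 through C2, C5 and N9 to C1.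

What happens to the multiple bonds of that chain? C2-C4 drops to a single bond. C5-C2 rises to a double bond. C1-N9, triple as drawn in the reactant, is a double bond in the product. No hydrogen passes from one atom to another, so reactant and product are isomers.

What is new in the product? It has a five-membered ring of four carbons and one nitrogen, and it carries no formal charges. C1 now bears the new bond to C4 beside its methyl group, and C4 is a ring methylene.

Geometries from B3LYP-D3(BJ)/def2-SVP; on them electronic energies in the gas phase, barriers from the reactant at its lowest located minimum. From B3LYP/def2-SVP to B3LYP-D3(BJ)/def2-SVP this step's barrier goes from 12.8 kcal/mol to 13.4 kcal/mol: by +0.6 kcal/mol. Of its class 39 steps are computed alike: for them that move has a median of -0.8 kcal/mol, and eight of ten lie between -1.5 kcal/mol and -0.2 kcal/mol: this step lies over the upper end of that span. In eight of ten or more of these steps the class's median, added to the barrier at B3LYP/def2-SVP, gave the barrier at B3LYP-D3(BJ)/def2-SVP to within 0.7 kcal/mol: on a next step of the class computed alike allow for that much. This step's own sum, 12.0 kcal/mol, misses its barrier at B3LYP-D3(BJ)/def2-SVP by 1.4 kcal/mol: more than the allowance; with nothing added the two barriers lie 0.6 kcal/mol apart; this step is itself among the 39 steps counted.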